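`[H]/N=C\[N@+:6]1(O)[CH-:2][C@H:1]1C`

The bonds to look at are N6-C1 and C2-C1, in the reaction `[H]/N=C\[N@+:6]1(O)[CH-:2][C@H:1]1C>>[H]/N=C\[N:6](O)/[CH:2]=[CH:1]\C`. The bonds that change in this step: a carbon-nitrogen bond breaks and a carbon-carbon single bond becomes a double bond; the members of its class, steps that start from one molecule, drawn from a public data set and recomputed here, share this pattern. Of a structure only the changing bonds, and which of them have an atom in common, decide on membership; 10 non-hydrogen atoms is the largest member's size.

What is the starting molecule? It is a neutral molecule built on a three-membered ring of N6, C2 and C1. N6 carries the formal positive charge and has four bonds: to C2, to C1, to a hydroxyl oxygen and to the carbon of an imine group, whose nitrogen bears a hydrogen. C2 carries the formal negative charge and bears one hydrogen. C1 bears one hydrogen and a methyl group. The two formal charges stand on neighbouring ring atoms.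

What changes in that ring? N6-C1 breaks, and the ring opens on that side. C2-C1 rises to a double bond. The two bonds have C1 as their common atom, and both changes belong to one step.

What is new in the product? It is an open chain with a carbon-carbon double bond, drawn with N6 and the methyl group cis across it. N6 is now a neutral nitrogen with three bonds. C2 is an uncharged alkene carbon bonded to N6, and C1 is an alkene carbon bearing the methyl group.

The two barriers told here count from the minimum at the reactant end of the path; in this class one molecule passes through the saddle point; all at B3LYP-D3(BJ)/def2-SVP, geometries and harmonic frequencies too, as an ideal gas at 298.15 K and 1 atm. To the electronic barrier are added the changes in zero-point energy and thermal enthalpy and the entropy term, which is minus the temperature times the change in entropy. A correction of -1.2 kcal/mol leads from this step's barrier of 7.7 kcal/mol in electronic energy to 6.5 kcal/mol in free energy. The class is counted over 74 steps: their median correction is -1.0 kcal/mol, and four in five of them fall between -1.6 kcal/mol and -0.5 kcal/mol; the step told here lies inside that range. With 1.0 kcal/mol taken off, the electronic barrier met the barrier in free energy within 0.6 kcal/mol in at least four of five counted steps; the same serves for a further step of the class. For this step the median correction gives 6.7 kcal/mol, the computed barrier 6.5 kcal/mol: a gap of 0.2 kcal/mol, inside the margin.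

How often such an estimate holds was counted on some computed cases of the class; for further cases it may hold less often.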